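Student: When `O[C@H:3]1[CH:6]=[CH:1][O:7]1` falls apart into `O=CO` and `C#C`, how does the ring actually come open, and what does it cost?

Tutor: Begin with the bonds. C3-C6 breaks and C1-O7 breaks; nothing new is formed between atoms that were unconnected. Look at the labelled reaction, `O[C@@H:3]1[O:7][CH:1]=[CH:6]1>>O[CH:3]=[O:7].[CH:1]#[CH:6]`. The starting molecule is a ring of four atoms, C3, O7, C1 and C6, and C3 carries a hydroxyl group outside the ring. The two bonds that are cut lie opposite each other in this ring. The two bonds that stay are the other pair. C3-O7 rises to a double bond and ends up as the carbonyl of the acid fragment. C1-C6, drawn double in the ring, gains one more bond in the drawing and ends up as the triple bond of the two-carbon fragment. So the ring splits into two pieces, each holding one of the surviving ring bonds, and the reacting atoms at the saddle point form a ring of four atoms.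

That leaves several things which the drawing does not tell us. Do the two cuts happen at the same time, or one after the other? Where along the way does the top of the hill lie? How high is it?

To answer these we walk along the computed path from the ring toward the fragments, and we need two conventions. One concerns energies: what follows is electronic energy at B3LYP-D3(BJ)/def2-SVP in the gas phase wherever nothing else is named, with each barrier counted from the minimum at the reactant end of the path. The other concerns the bonds: by bond order is meant the Wiberg bond order in the IAO basis, by charge the IAO charge.

Now take a stop on the way up and look at the lengths of the two ring bonds that are to be cut, each with its bond order beside it. In the calculation, at 25% of the stretch of the path in which the bonds change the electronic energy at B3LYP-D3(BJ)/def2-SVP in the gas phase is 35.9 kcal/mol above the minimum at the reactant end of the path, with C3-C6 at 2.02 Å (bond order 0.74), C1-O7 at 1.39 Å (0.98). Compare the two entries for yourself; each bond started out drawn as a single bond.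

Next, move on to the summit and look at the same two bonds again, carbon-carbon and carbon-oxygen. There, at 62% of that stretch the energy is 53.3 kcal/mol, with C3-C6 at 2.52 Å (bond order 0.22), C1-O7 at 1.52 Å (0.73). This stop is the saddle point itself, as the transition state lies at 62% of the stretch of the path in which the bonds change.

Your question about the sequence can now be settled. As for the two cuts, along the path C3-C6 changes before C1-O7. The path itself has no resting place on the way: the path has a single stage.

What remains is the height. For the opening of the ring the calculation gives a barrier in electronic energy above the minimum at the reactant end of the path at B3LYP-D3(BJ)/def2-SVP in the gas phase that comes to 53.3 kcal/mol. A single-point energy on the same geometries yields a barrier in electronic energy above the minimum at the reactant end of the path at ωB97M-V/def2-TZVP//B3LYP-D3(BJ)/def2-SVP in the gas phase that comes to 55.4 kcal/mol.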